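What sits on the reacting atoms? The step as drawn is `C[C@]12C(C=CC[C@@H]1C)=CC([C@H]([C@H]([C:1]([O-:3])=O)C)C2)=O.[CH3:6][Br:9]>>O=C1C=C2[C@@]([C@@H](C)CC=C2)(C[C@H]1[C@@H](C)[C:1](=O)[O:3][CH3:6])C.[Br-:9]`. O3 is an oxygen of the carboxylate group, and C1 is the carbon of that group. C1 is joined to a carbon that bears a methyl group and is bonded to a ring carbon of the substrate. C6 carries three hydrogens and Br9. In kind, the step is an SN2 attack on an alkyl halide by a carboxylate. What has to change? O3-C6 forms and C6-Br9 breaks.

Before any number, what would the structures alone lead one to expect? The forecaster reasoned that a charge shared over two oxygens would make a weak nucleophile. It judged that the unhindered methyl carbon and the distant framework should have little effect on the barrier. The forecaster inferred that the strong new carbon-oxygen bond and the stable bromide should hold the barrier down. It thought that an oxygen nucleophile should push the barrier up somewhat. The forecaster expected a somewhat early transition state. It pictured a moderately stretched carbon-bromine bond and an oxygen-carbon bond much longer than in the product.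

How do O3, C6 and Br9 line up at the transition state? The optimised structure has an angle O3-C6-Br9 of 176° in the transition structure. Its two reacting bonds appear as O3-C6 at 2.02 Å and C6-Br9 at 2.38 Å at the saddle point. The guess of 2.07 Å for O3-C6 ended up 0.05 Å too long. On the side of the leaving atom, the guess of 2.31 Å for C6-Br9 was 0.07 Å too short.

What should these lengths be read against? Two other structures supply the references: a C6-Br9 distance of 1.97 Å at the path's reactant end and an O3-C6 distance of 1.44 Å at the path's product end.

A second measure comes next, and its terms need defining: charges and Wiberg bond orders are those of GFN2-xTB. What does it show for the reacting bonds? The saddle point has an O3-C6 bond order of 0.32 at the transition state and a C6-Br9 bond order of 0.57. Inside the carboxylate group, the same structure has a C1-O3 bond order of 1.37.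

Which partner gives electrons? The substrate has given up charge at the saddle point, and the bromomethane has taken up charge at the transition state.

One question remains: how high is the climb? The energies and structures were taken from OrbMol v2, a neural network potential. Counting starts at the complex of the two partners, with gas-phase electronic energy, save where noted. The calculation arrives at a barrier that comes to 12.5 kcal/mol. The blind forecast of 12.0 kcal/mol for the barrier was 0.5 kcal/mol too low. The barrier rests on one initial conformer. The potential aims to copy ωB97M-V in def2-TZVPD.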